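`C/[N+:2]([O-:6])=[CH:8]/c1cccc(Cl)c1.CS[C:4]#[CH:3]`

Start with what sits where. C8 carries one hydrogen and a meta-chlorophenyl ring, and it is double-bonded to N2. N2 carries a methyl group and a formal plus charge, and O6 on N2 has the formal minus charge. On the other partner, C4 carries the methylthio group and C3 is the terminal carbon with its hydrogen. As drawn: `C/[N+:2]([O-:6])=[CH:8]/c1cccc(Cl)c1.CS[C:4]#[CH:3]>>CS[C:4]1=[CH:3][O:6][N:2](C)[C@H:8]1c1cccc(Cl)c1`.

The step drawn here, read from left to right, is a 1,3-dipolar cycloaddition of a nitrone to an alkyne.

Two bonds form, C8-C4 and O6-C3, and a ring of five atoms closes. C8-N2 drops to a single bond, and C4-C3 is drawn triple on the left and double on the right.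

From the structures one would expect the sulfur lone pair to raise the density on C3, which would make C3 the natural partner for the electrophilic C8. So the forecaster judged that this path would run against that polarisation. The forecaster reasoned that the sulfur lone pair could still stabilise positive character at C4, so the penalty should stay moderate. For the overall energy, the forecaster reasoned that two pi bonds would be traded for two sigma bonds. It expected an exothermic step, a little less so than a matched case.

Now the numbers. Here the level is ωB97M-V/def2-TZVP//B3LYP-D3(BJ)/def2-SVP in the gas phase, energies are told in electronic energy and a barrier is measured from the separated molecules, save where something else is named. The calculation gives a barrier of 12.3 kcal/mol at ωB97M-V/def2-TZVP//B3LYP-D3(BJ)/def2-SVP in the gas phase, in electronic energy, above the separated molecules. The blind forecast of 14.0 kcal/mol for the barrier in electronic energy above the separated molecules at ωB97M-V/def2-TZVP//B3LYP-D3(BJ)/def2-SVP in the gas phase turned out 1.7 kcal/mol too high, which counts as a hit.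

Zero-point energy comes next, and the step shows a barrier of 13.2 kcal/mol at ωB97M-V/def2-TZVP//B3LYP-D3(BJ)/def2-SVP in the gas phase, in electronic energy with zero-point energy, above the separated molecules. Enthalpy comes after that, with a barrier of 12.9 kcal/mol at ωB97M-V/def2-TZVP//B3LYP-D3(BJ)/def2-SVP in the gas phase, in enthalpy, above the separated molecules.

The free energy of activation is the gap in Gibbs free energy between the saddle point and the separated reactants at a given temperature and standard state. For this step the climb comes out as a barrier of 25.9 kcal/mol at ωB97M-V/def2-TZVP//B3LYP-D3(BJ)/def2-SVP in the gas phase, in free energy (harmonic, 1 atm), above the separated molecules. Treating the low modes after Grimme gives a barrier of 26.9 kcal/mol at ωB97M-V/def2-TZVP//B3LYP-D3(BJ)/def2-SVP in the gas phase, in free energy (low modes after Grimme, 1 atm), above the separated molecules. With the standard state changed as well, the step shows a barrier of 25.0 kcal/mol at ωB97M-V/def2-TZVP//B3LYP-D3(BJ)/def2-SVP in the gas phase, in free energy (low modes after Grimme, 1 M), above the separated molecules.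

Now the same geometries at other levels. Keeping the structures of the saddle point and of the minima on both sides as B3LYP-D3(BJ)/def2-SVP gave them, the barrier in electronic energy above the separated molecules in the gas phase is 8.0 kcal/mol at B3LYP-D3(BJ)/def2-SVP, 12.7 kcal/mol at B3LYP-D3(BJ)/def2-TZVP, 12.2 kcal/mol at M06-2X/6-311+G(d,p), 10.9 kcal/mol at ωB97X-D/def2-SVP and 12.3 kcal/mol at ωB97M-V/def2-TZVP.

That leaves where the step leads. The step has a -40.3 kcal/mol reaction energy at ωB97M-V/def2-TZVP//B3LYP-D3(BJ)/def2-SVP in the gas phase, in electronic energy, between the minima at the two ends of the path. The free molecules show a -48.8 kcal/mol reaction energy at ωB97M-V/def2-TZVP//B3LYP-D3(BJ)/def2-SVP in the gas phase, in electronic energy, between the separate, relaxed molecules of the two sides. The blind forecast of -45.0 kcal/mol for the reaction energy in electronic energy between the separate, relaxed molecules of the two sides at ωB97M-V/def2-TZVP//B3LYP-D3(BJ)/def2-SVP in the gas phase turned out 3.8 kcal/mol too high.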